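Study notes, for later. The 3-pyridyl member: `c1ccc([C:3]#[N+:1][N-:6][C:9](c2cccnc2)=[CH2:2])cc1>>c1ccc([C:3]2=[N:1][N:6]=[C:9](c3cccnc3)[CH2:2]2)cc1`. The cyclobutyl member: `c1ccc([C:3]#[N+:1][N-:6][C:9](C2CCC2)=[CH2:2])cc1>>c1ccc([C:3]2=[N:1][N:6]=[C:9](C3CCC3)[CH2:2]2)cc1`. Taken from left to right as drawn, the one reaction is a 1,5-electrocyclisation of an N-vinyl nitrile imine and so is the other.

Same in both reactions: a chain of five atoms, C3, N1, N6, C9 and C2, with a phenyl group on C3 and with C2 as a terminal methylene carbon. On the left-hand side of each member that chain is open. C3 is triply bonded to N1, N1 carries a formal positive charge, N6 carries a formal negative charge, and C9 is double-bonded to C2. The right-hand side of each member is a single neutral molecule with no formal charges, and it holds a five-membered ring with two neighbouring nitrogens in it.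

The new bond on the right-hand side, in both members, is C3-C2, which closes the ring. No bond between two atoms is gone. C3-N1 is drawn triple on the left and double on the right. N6-C9 rises to a double bond. C9-C2 drops to a single bond.

The one group that is changed sits on C9: a 3-pyridyl group in the 3-pyridyl member, a cyclobutyl group in the cyclobutyl member. C9 is one of the atoms whose bonds change, so the group stands directly on such an atom on both sides. On the left that atom is the chain carbon double-bonded to C2; on the right it is a ring carbon, and the group is a substituent of the ring.

The same structures, those optimised in the gas phase, are used in both media; the reaction energies compared are electronic ones, from the single level B3LYP-D3(BJ)/def2-SVP; two reaction energies within 1.0 kcal/mol of each other are too close to call; otherwise the more negative one is named as the lower; either member's reaction energy is a difference between the reactant and the product, each at its lowest located minimum: right-hand side less left-hand side.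

In the gas phase the reaction energy of the 3-pyridyl member is -41.9 kcal/mol and that of the cyclobutyl member -39.7 kcal/mol, so that the 3-pyridyl member lies 2.2 kcal/mol lower.

The reaction energies in a conductor-like polarizable continuum model of acetonitrile are -45.1 kcal/mol (the 3-pyridyl member) and -44.0 kcal/mol (the cyclobutyl member): the 3-pyridyl member is lower in reaction energy by 1.1 kcal/mol.

Subtracting the 3-pyridyl member's reaction energy from the cyclobutyl member's gives the energy of a formal exchange: the cyclobutyl member's reaction forwards, the 3-pyridyl member's backwards.

The step from the gas phase to the conductor-like model of acetonitrile changes the reaction energy of the 3-pyridyl member by -3.2 kcal/mol and that of the cyclobutyl member by -4.3 kcal/mol; the difference between the two changes by 1.1 kcal/mol, from +2.2 kcal/mol to +1.1 kcal/mol.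

In this class, where 86 pairs of 59 reactions are counted, the median shift of a reaction energy is 3.5 kcal/mol in size, the median change of a difference 0.5 kcal/mol; eight in ten differences change by 1.0 kcal/mol or less; ranking is possible in the gas phase for 54 pairs: in the conductor-like model of acetonitrile the ranking comes out the same in 44, opposite in none, too close to call in 10; this pair is part of that count.

In the case of one more pair from this class, the difference in the conductor-like model of acetonitrile can be put equal to the one in the gas phase, a rule that is off by 1.0 kcal/mol or less eight times out of ten; the lower member stays the lower in 44 of 54 pairs that can be ranked; single reaction energies are shifted at least twice as much, 3.5 kcal/mol against 0.5 kcal/mol in the median; whether the continuum model is right in itself, these counts do not say.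

Held against that rule, this pair's difference changes by 1.1 kcal/mol, outside the rule's 1.0 kcal/mol; in the gas phase as in the conductor-like model of acetonitrile, the lower reaction energy belongs to the 3-pyridyl member.

How often such an estimate holds was counted on some computed cases of the class; for further cases it may hold less often.

With the geometries unchanged, a better level, ωB97M-V/def2-TZVP, gives gas-phase reaction energies of -52.4 kcal/mol for the 3-pyridyl member and -51.2 kcal/mol for the cyclobutyl member. In acetonitrile, by the same solvent shifts as above, they become -55.6 kcal/mol for the 3-pyridyl member and -55.5 kcal/mol for the cyclobutyl member, so there the two reaction energies are too close to rank.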